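The question: which bonds change in `C[C@H:3]1[CH2:2][N:9](C)[C:4]1=O>>C[CH:3]=[CH2:2].C[N:9]=[C:4]=O`, and how high is the barrier of this step?

Two bonds have to break, C3-C4 and C2-N9, and none has to form between atoms that start apart. C3-C2 rises to a double bond and N9-C4 rises to a double bond.

The reactant `C[C@H:3]1[CH2:2][N:9](C)[C:4]1=O` is a cyclic amide with a four-membered ring. Walking round it, C3 is bonded to C2, C2 to N9, N9 to C4, and C4 back to C3. The two bonds that break stand opposite each other in this ring and share no atom. The two that rise to double bonds stand opposite each other as well. The ring therefore comes apart into two fragments, one holding C2 and C3, the other holding C4 and N9.

The substituents stay where they are. C3 carries a methyl group and one hydrogen, and it is the stereocentre of the reactant. C2 is a methylene group. N9 is the amide nitrogen and carries a methyl group. C4 is the carbonyl carbon, with its double bond to oxygen.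

The first fragment is propene, `[CH2:2]=[CH:3]C`. In this product C3 is bonded to the methyl carbon, one hydrogen and C2, and the molecule has no stereocentre. C2 is the methylene end of the double bond.

The second fragment is methyl isocyanate, `C[N:9]=[C:4]=O`. Here C4 has two double bonds, one to oxygen and one to N9, and N9 bears the methyl group. No atom bears a formal charge in the reactant or in either product. One molecule goes to two, and the height of the barrier to this cleavage is the next question.

Energies are electronic, at B3LYP-D3(BJ)/def2-SVP; the barrier is counted from the minimum at the reactant end of the path; each number in a solvent rests on single points at the gas-phase geometries and is set against the gas phase; 0.5 kcal/mol or less counts as about the same. For this cleavage the calculation finds a barrier of 58.1 kcal/mol in the gas phase. For acetonitrile, the conductor-like model lowers the barrier by 0.4 kcal/mol; SMD lowers it by 0.1 kcal/mol: both count as about the same as in the gas phase. For toluene, the conductor-like model lowers the barrier by 0.2 kcal/mol; SMD raises it by 0.8 kcal/mol: the first counts as about the same as in the gas phase. In the conductor-like model the barrier comes out about the same in acetonitrile and in toluene: 0.2 kcal/mol apart. Charges are IAO charges. The labelled atoms are C2, C3, C4 and N9 as drawn in the reactant; at them C3-C4 and C2-N9 break, C3-C2 rises to a double bond and N9-C4 rises to a double bond. The labelled atoms bear 0.17 e more charge, whatever its sign, at the transition state than at the reactant end of the path. Take 100 steps computed alike whose labelled atoms bear over 0.10 e more charge, signs aside, at the transition state: acetonitrile in the conductor-like model lowers the barrier in 64 of them, leaves it about the same in 20 and raises it in 16; this step is among the 20 with about the same barrier; in SMD acetonitrile leaves this step's barrier about the same.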